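For the step drawn below, how high is the barrier, how long are the two forming bonds at the transition state, and where does that transition state stand along the path?

The forecaster saw the structures, the bonds that change, the level and the medium, and it saw no number of the calculation. The reaction as drawn is `COC[N:8]=[N+:1]=[N-:9].C/[CH:5]=[CH:7]/C1OCCO1>>COC[N:8]1[N:1]=[N:9][C@H:7](C2OCCO2)[C@H:5]1C`. As drawn, from left to right, this step is a 1,3-dipolar cycloaddition of an azide to an alkene. Partner A is `COC[N:8]=[N+:1]=[N-:9]`, which bears N1, N8 and N9, and partner B is `C/[CH:5]=[CH:7]/C1OCCO1`, which bears C5 and C7.

The structures can be read directly. N8 carries the methoxymethyl group, N1 is the central nitrogen with the formal positive charge, and N9 is the terminal nitrogen with the formal negative charge. C5 carries the methyl group, C7 carries the dioxolane ring, and a trans double bond joins these two carbons. The new bonds are N8-C5 and N9-C7. C5-C7 drops to a single bond, and N8-N1 drops to a single bond. The product holds a five-membered ring, which runs through N8, N1, N9, C7 and C5 and closes back on N8.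

The forecaster reasoned that neither substituent would strongly polarise the double bond. Substitution at both alkene carbons should raise the barrier relative to a terminal alkene, and the neutral alkene should offer no frontier-orbital boost. The forecaster expected no strong electronic acceleration for that reason.

The two forming bonds were expected to differ. The forecaster reasoned that the acetal oxygen atoms would pull a little electron density from C7. It thought that C7 would be the slightly more electrophilic carbon, and it mistook N9 for the more nucleophilic end of the azide, which is in fact the substituted nitrogen N8. On that premise, the pairing of N9 with C7 should run a little ahead, and N9-C7 should be the shorter distance. The methoxymethyl group on N8 and the methyl group on C5 would lie close together as the ring closes, and this should slow the N8-C5 pairing further. The forecaster pictured the transition state as central.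

The calculation locates a saddle point with a single imaginary frequency of 360i cm-1. Along the path the bonds change in one stage. Attention now goes to the two forming bonds at that saddle point.

The optimised structure has N8-C5 at 2.17 Å at the transition state. The forecast of 2.30 Å for N8-C5 came out 0.13 Å too long, which counts as a hit. The second forming bond stands at N9-C7 at 2.17 Å. The forecast of 2.15 Å for N9-C7 came out 0.02 Å too short, which counts as a hit. For comparison, the calculation has N8-C5 at 1.47 Å at the product end of the path and N9-C7 at 1.48 Å. In the motion across the saddle point, of the stretching of the two forming bonds in the imaginary mode, N8-C5 makes up 41%, and of the stretching of the two forming bonds in the imaginary mode, N9-C7 makes up 59%.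

The next question is how far the bonding has moved, and distances alone leave that open. Here, by bond order is meant the Wiberg bond order in the IAO basis, by charge the IAO charge, at B3LYP-D3(BJ)/def2-SVP. The calculation has a bond order of 0.31 for N8-C5 at the transition state and a bond order of 0.34 for N9-C7. The bonds of the two partners stand at a bond order of 1.42 for N8-N1, a bond order of 1.53 for C5-C7 and a bond order of 2.10 for N1-N9. N8-C5 has covered 32% of the way to its product bond order, and N9-C7 has covered 34% of the way to its product bond order. On average the two forming bonds stand at 33% of their change in bond order, and the calculation assigns a synchronicity of 0.97 at the transition state. The blind forecast that the transition state would be central does not hold: the saddle point is early.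

Now the energies. The setting, unless another is named: electronic energy, ωB97M-V/def2-TZVP//B3LYP-D3(BJ)/def2-SVP, the gas phase, with a barrier measured from the separated molecules. Across the whole step the calculation has a reaction energy of -35.9 kcal/mol between the separate, relaxed molecules of the two sides, in electronic energy at ωB97M-V/def2-TZVP//B3LYP-D3(BJ)/def2-SVP in the gas phase. For the climb to the saddle point, with the saddle point and the minima on both sides kept as optimised at B3LYP-D3(BJ)/def2-SVP, the barrier in electronic energy above the separated molecules in the gas phase comes to 10.9 kcal/mol at B3LYP-D3(BJ)/def2-SVP, 17.2 kcal/mol at M06-2X/6-311+G(d,p), 15.6 kcal/mol at PBE0-D3(BJ)/def2-TZVP, 20.2 kcal/mol at ωB97X-D/def2-TZVP and 17.8 kcal/mol at ωB97M-V/def2-TZVP. The blind forecast of 24.0 kcal/mol for the barrier in electronic energy above the separated molecules at ωB97M-V/def2-TZVP//B3LYP-D3(BJ)/def2-SVP in the gas phase came out 6.2 kcal/mol too high.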